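In `CC(=O)[C@H:6](C)[CH2:1][O:7][CH:3]=[O:4]>>CC(=O)[C:6](C)=[CH2:1].[O:7]=[CH:3][OH:4]`, an acetyl group and a methyl group sit on C6, beside the hydrogen H6 and the methylene carbon C1, and C1 carries the ester oxygen O7. As drawn, from left to right, this step is an ester pyrolysis (syn elimination of an acid from a carboxylic or carbonic ester). The molecule on the left is a formate ester of a keto alcohol: O7 joins C1 to the formyl carbon C3, whose carbonyl oxygen is O4. C6 is a stereocentre as drawn. On the right stand two molecules, an unsaturated ketone and formic acid. In the ketone, C6 bears the acetyl group, the methyl group and a double bond to the terminal methylene carbon C1. In formic acid, O7 is the carbonyl oxygen on C3 and O4 is the hydroxyl oxygen. H6-O4 is the new bond; H6-C6 and C1-O7 are gone. C6-C1 rises to a double bond, O7-C3 rises to a double bond, and C3-O4 drops to a single bond. The reacting atoms form a ring of six atoms at the transition state.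

The comparison is of electronic energies in the gas phase; one set of geometries, optimised at B3LYP-D3(BJ)/def2-SVP, serves both levels; a reaction energy is the difference between the separate, relaxed molecules of the two sides. This step's reaction energy is 15.8 kcal/mol at B3LYP-D3(BJ)/def2-SVP and 14.1 kcal/mol at ωB97M-V/def2-TZVP: a shift of -1.7 kcal/mol. Within the class, over 220 counted steps, the same change of level shifts the reaction energy by -2.0 kcal/mol in the median, by -3.3 kcal/mol to -0.9 kcal/mol in eight of ten; among those counted, this step lies inside that span. For a further step of this class, the reaction energy at ωB97M-V/def2-TZVP is estimated as the one at B3LYP-D3(BJ)/def2-SVP less 2.0 kcal/mol, give or take 1.3 kcal/mol, as far as that span reaches from the median; such a margin covers the move from one level to the other and says nothing of the error left at the second. On this step: 15.8 kcal/mol less 2.0 kcal/mol gives 13.8 kcal/mol; the value computed at ωB97M-V/def2-TZVP is 14.1 kcal/mol; the two values lie 0.3 kcal/mol apart, inside the margin.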